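In `FC(F)(F)[C:4]1=[C:7](C(F)(F)F)[C@@:2]2(c3ccncc3)O[C@@H:3]1[CH:5]=[CH:9]2>>FC(F)(F)[C:4]#[C:7]C(F)(F)F.c1cc(-[c:2]2o[cH:3][cH:5][cH:9]2)ccn1` the bonds to break are C2-C7 and C3-C4, and the bonds to make are the multiple bonds C2-C9, C3-C5 and C4-C7. As drawn, from left to right, this step is a retro-Diels-Alder loss of an alkyne from a 7-oxanorbornadiene to a furan.

The starting material is a bicycle with two bridgehead carbons, C2 and C3. Three bridges join them: a single oxygen atom, the pair C4 and C7, and the pair C5 and C9. Drawn out, that gives a six-membered carbon ring spanned by the oxygen, along with two five-membered rings that share it. C2 carries the oxygen, C7, C9 and a pyridine ring, attached through the ring carbon opposite the pyridine nitrogen. C3 carries the oxygen, C4, C5 and a hydrogen. C4 and C7 are joined by a double bond, and each bears a trifluoromethyl group. C5 and C9 are joined by the other double bond, and each bears one hydrogen. Both bonds that break link a bridgehead to the double bond with the trifluoromethyl groups.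

C2-C7 breaks at one bridgehead and C3-C4 at the other. C4 and C7 leave with their trifluoromethyl groups as the alkyne, and C4-C7 rises to a triple bond. In the other fragment, C2-C9 and C3-C5 each rise to a double bond, and C5-C9 drops to a single bond. The new ring is the five-membered furan of C2, C9, C5, C3 and the oxygen, with the pyridine ring on C2 and a hydrogen on C3.

Counted from the reactant at its lowest located minimum: electronic energies, gas phase, geometries from B3LYP-D3(BJ)/def2-SVP throughout. From M06-2X/def2-TZVP to ωB97M-V/def2-TZVP this step's barrier goes from 31.5 kcal/mol to 35.9 kcal/mol: by +4.4 kcal/mol. The class's own record, 193 steps computed alike: a median move of +3.8 kcal/mol, eight of ten from +3.3 kcal/mol to +4.4 kcal/mol: this step lies at the upper edge of that span. A next step of this class computed alike: its barrier at M06-2X/def2-TZVP plus the class's median, give or take 0.6 kcal/mol, is what to expect at ωB97M-V/def2-TZVP: it held in eight of ten or more of these steps. For this step too the sum came within the allowance: 35.3 kcal/mol, 0.6 kcal/mol from its barrier at ωB97M-V/def2-TZVP; without the median added the miss is 4.4 kcal/mol; this step is one of the 193 steps counted.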